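Look first at what sits around the reacting atoms. In `O=[C:9]([OH:7])[CH3:4]` the carbon C9 carries a doubly bonded oxygen, the hydroxyl oxygen O7 and the methyl carbon C4, and H4 is one of the hydrogens on C4. In `CC[C:8](C)=[CH2:3]` the double bond joins C3, a terminal methylene carbon, to C8, which bears a methyl and an ethyl group. The products are `O=[C:9]=[CH2:4]` and `CC[C:8](C)([OH:7])[CH3:3]`.

Which bonds must change? H4 leaves the methyl carbon, and so C4-H4 breaks. It arrives on the methylene carbon, and so C3-H4 forms. The hydroxyl group moves as well: C9-O7 breaks, and C8-O7 forms. C4-C9 rises to a double bond, and C8-C3 drops to a single bond. Count the atoms involved, C3, H4, C4, C9, O7 and C8, and you have a ring of six atoms at the transition state.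

What would you expect from the structures alone? A forecaster who saw only the drawings reasoned that trading an acid and an alkene for a ketene and an alcohol should cost a great deal of energy. From that cost it expected a high barrier, and it expected a late transition state with the ketene fragment close to complete. The forecaster argued that a hydrogen arriving on C3 would build positive character on C8, which the two alkyl groups should support. It therefore expected the hydrogen transfer to run ahead, with C3-H4 changing before C9-O7. The forecaster pictured the oxygen swinging over to C8 only afterwards, so that the path would run in two stages through a single transition state.

Now walk along the path with me. Two conventions before any number: bond orders are Wiberg bond orders in the IAO basis, and what follows is electronic energy at B3LYP-D3(BJ)/def2-SVP in the gas phase wherever nothing else is named, with each barrier counted from the complex of the two partners.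

Where is the hydrogen when you stop on the way up? Look at H4 between its two carbons, and then at O7: 26% into the stretch of the path in which the bonds change, the electronic energy at B3LYP-D3(BJ)/def2-SVP in the gas phase stands at 56.4 kcal/mol above the complex of the two partners; C3-H4 is 1.23 Å long (bond order 0.65), C8-O7 is 2.16 Å long (0.21), C4-H4 is 1.78 Å long (0.23), C9-O7 is 1.43 Å long (0.90).

How do the two bonds to hydrogen stand to each other in time? Along the path C4-H4 and C3-H4 change together. On the sequence of hydrogen and oxygen, the blind forecast that C3-H4 would change before C9-O7 along the path holds: along the path C3-H4 changes before C9-O7.

Where is the top? The transition state lies at 38% of the stretch of the path in which the bonds change. As to its character, the blind forecast that the transition state would be late does not hold: judged by how far the bond changes have come, the transition state is central.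

How high is it? The saddle point stands on a barrier in electronic energy above the complex of the two partners at B3LYP-D3(BJ)/def2-SVP in the gas phase that comes to 58.0 kcal/mol. Single points on the same geometries lead to a barrier in electronic energy above the complex of the two partners at ωB97M-V/def2-TZVP//B3LYP-D3(BJ)/def2-SVP in the gas phase that comes to 63.6 kcal/mol. The blind forecast of 60.0 kcal/mol for the barrier in electronic energy above the complex of the two partners at B3LYP-D3(BJ)/def2-SVP in the gas phase came out 2.0 kcal/mol too high, which counts as a hit.

Is there a pause between the hydrogen's move and the oxygen's? For the profile of the bond changes, the blind forecast that the path would run in two stages does not hold: along the path the bonds change in one stage.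

Finally go to the product end and look at what remains between C9 and O7, and at the energy there: 98% into the stretch of the path in which the bonds change, the electronic energy at B3LYP-D3(BJ)/def2-SVP in the gas phase stands at 34.6 kcal/mol above the complex of the two partners; C3-H4 is 1.11 Å long (bond order 0.94), C8-O7 is 1.45 Å long (0.90), C4-H4 is 2.35 Å long (0.01), C9-O7 is 2.09 Å long (0.17).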